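Let us read the drawing, `[H]/N=[C:9](/C)[O:6][CH:8](C)[NH2:4]>>C[CH:8]=[O:6].[H]/N=[C:9](/C)[NH2:4]`, before anything else. The reactant `[H]/N=[C:9](/C)[O:6][CH:8](C)[NH2:4]` has O6 as a bridge between two carbons. On one side is C9, which carries a methyl group and a double bond to an imine nitrogen bearing one hydrogen. On the other side is C8, which carries a methyl group, one hydrogen and the amino nitrogen N4. So C8 holds both O6 and N4, and N4 stands two bonds from O6 and three from C9.

Now the products, `C[CH:8]=[O:6]` and `[H]/N=[C:9](/C)[NH2:4]`. The amino group sits on C9, and O6 stays with C8. We count the changes: C9-N4 forms, C9-O6 breaks, C8-N4 breaks, and C8-O6 rises to a double bond. The four atoms C9, O6, C8 and N4 make a ring of four at the saddle point. No hydrogen changes its place between the two drawings.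

What do we want to know about that ring? How long are the three forming and breaking bonds there, and which of them has changed how much?

For the distances, the calculation gives 1.70 Å for C9-N4 and 1.90 Å for C9-O6 and 1.54 Å for C8-N4 at the transition state.

Distances alone leave open how much bonding remains, and we turn to bond orders; the bond orders are of Wiberg's kind, in the IAO basis and the charges are IAO charges, at B3LYP-D3(BJ)/def2-SVP on the data set's geometries. The calculation gives C9-N4 with a bond order of 0.64 at the transition state and C9-O6 with a bond order of 0.38. For the bond that holds the amino group to its old carbon it gives C8-N4 with a bond order of 0.84, and for the future carbonyl bond C8-O6 with a bond order of 1.13. Put as shares of each bond's change: C9-N4 stands at 55% of its change in bond order, and C9-O6 stands at 63% of its change in bond order. For the third bond, C8-N4 stands at 17% of its change in bond order. On the two bonds to nitrogen, C9-N4 is further along than C8-N4 at the transition state. On the two breaking bonds, at the transition state, C8-N4 is less advanced than C9-O6.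

Where does charge sit in a ring like that? At oxygen the calculation finds a charge of -0.61 e on O6 at the transition state, and at the carbon it is parting from a charge of 0.35 e on C9.

Does the saddle point look like the reactant or like the products? By the calculation, the three forming and breaking bonds have made 45% of their change in bond order on average at the transition state, and this is a central transition state.

Now we need energies, and a convention for them: unless something else is named, an energy here is an electronic energy at B3LYP-D3/TZVP in the gas phase, and a barrier is counted from the reactant as the data set optimised it on its own. The energies are the RGD1 data set's own, at B3LYP-D3/TZVP; the set assigned the saddle point to this reaction with a trained classifier and reports no path followed from it at a DFT level; bond orders and charges are ours, at B3LYP-D3(BJ)/def2-SVP on the data set's geometries.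

How high is the climb into this four-membered ring? The calculation gives a barrier of 52.4 kcal/mol in electronic energy at B3LYP-D3/TZVP in the gas phase (above the reactant as the data set optimised it on its own). How do the two sides compare? It gives a reaction energy of 8.2 kcal/mol in electronic energy at B3LYP-D3/TZVP in the gas phase (between the molecules of the two sides, each as the data set optimised it on its own). For the way back, with the two products joining again, it gives a reverse barrier of 44.2 kcal/mol in electronic energy at B3LYP-D3/TZVP in the gas phase (above the separate products, each as the data set optimised it on its own).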